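When the sulfine `CC(=O)/[CH:5]=[S+:6]/[O-:9]` meets `C[C:2]#[C:1]c1ccoc1`, which end of the triple bond ends up on which end of the sulfine?

Start with the ring of atoms in which the bonds change, and let us build it from the drawings. It has five atoms: C5, S6 and O9 from `CC(=O)/[CH:5]=[S+:6]/[O-:9]`, C1 and C2 from `C[C:2]#[C:1]c1ccoc1`. On the sulfine, C5 carries the acetyl group and a hydrogen, and S6 links C5 to O9. On the triple bond, C1 bears the furan ring and C2 bears the methyl group. C5 and O9 are the two ends that take new bonds, and C1 and C2 can meet them in two ways.

Path 1 is drawn as `CC(=O)/[CH:5]=[S+:6]/[O-:9].C[C:2]#[C:1]c1ccoc1>>CC(=O)[C@H:5]1[S:6][O:9][C:1](c2ccoc2)=[C:2]1C`. Path 1: this sulfine has two forms, and this step starts from the one with the larger group on carbon across from the oxygen; its barrier and reaction energy count from that form alone. Here C5-C2 forms and O9-C1 forms, and the oxygen ends up on the carbon with the furan ring. Path 2 is drawn as `CC(=O)/[CH:5]=[S+:6]/[O-:9].C[C:2]#[C:1]c1ccoc1>>CC(=O)[C@@H:5]1[S:6][O:9][C:2](C)=[C:1]1c1ccoc1`. Path 2: this sulfine has two forms, and this step starts from the one with the larger group on carbon across from the oxygen; its barrier and reaction energy count from that form alone. Here C5-C1 forms and O9-C2 forms, and the oxygen ends up on the carbon with the methyl group. On either path C5-S6 drops to a single bond, and the triple bond C1-C2 ends as a double bond. The two products carry the furan ring and the methyl group at swapped places on the new ring.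

That leaves three things open. What charges do C1 and C2 carry at each transition state? How high is each barrier? How evenly do the two new bonds come along on each path?

The charges are IAO charges and the bond orders are of Wiberg's kind, in the IAO basis, at B3LYP-D3(BJ)/def2-SVP. Where on the road do the saddle points stand? The transition state is early in both paths. On path 1 the carbon bound for C5 is C2, and the carbon bound for O9 is C1. The calculation has C2 with a charge of -0.05 e at the transition state of path 1 and C1 with a charge of 0.03 e. On path 2 the roles swap: C1 is bound for C5, and C2 is bound for O9. Here the optimised structure has C1 with a charge of -0.09 e at the transition state of path 2 and C2 with a charge of 0.07 e.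

Now the energy. Here the level is ωB97M-V/def2-TZVP//B3LYP-D3(BJ)/def2-SVP in the gas phase, energies are told in electronic energy and a barrier is measured from the separated molecules, save where something else is named. Setting the two paths side by side, the barrier in electronic energy above the separated molecules at ωB97M-V/def2-TZVP//B3LYP-D3(BJ)/def2-SVP in the gas phase on path 1, 22.5 kcal/mol, and that on path 2, 22.1 kcal/mol, are about the same. The barrier in electronic energy above the separated molecules at ωB97M-V/def2-TZVP//B3LYP-D3(BJ)/def2-SVP in the gas phase of path 2 and that of path 1 lie 0.4 kcal/mol apart, which counts as about the same. In the calculation, path 2 and path 1 lie too close to name a winner.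

How evenly do the two new bonds come along? The synchronicity at the transition state of path 2, 1.00, is larger than that at the transition state of path 1, 0.81. O9-C2 and C5-C1 are about equally far along at the transition state of path 2. The two paths are about the same in the mean share of their change in bond order that the two forming bonds have made, the charge on C5 and the charge on O9, all at the transition state.

What of the products? The reaction energy in electronic energy between the separate, relaxed molecules of the two sides at ωB97M-V/def2-TZVP//B3LYP-D3(BJ)/def2-SVP in the gas phase on path 2, -54.5 kcal/mol, is lower than that on path 1, -51.7 kcal/mol. One last look at the barriers: the barrier in electronic energy above the separated molecules at B3LYP-D3(BJ)/def2-SVP in the gas phase on path 1, 12.3 kcal/mol, and that on path 2, 11.4 kcal/mol, are about the same.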